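Which bonds change in the step `C#[C:2][C:3](=O)C(C)(C)O.[CH2:4]=[CH2:5]>>C#[C:2][CH2:4][CH2:5][C:3](=O)C(C)(C)O`, what is its barrier in two kinds of calculation, and what allowance does its class call for on a next step? C5-C3 and C4-C2 have to form, C3-C2 has to break, and C5-C4 drops to a single bond. Its class: steps of two public data sets, computed anew, in which bonds between the same elements form, break and change their order in the same pattern.

One reactant, `C#[C:2][C:3](=O)C(C)(C)O`, is a ketone with a terminal alkyne on one side of its carbonyl group. C2 is the inner carbon of that alkyne: it carries no hydrogen, it is triply bonded to the terminal carbon, and its remaining bond goes to C3. C3 is the carbonyl carbon: it bears the carbonyl oxygen, C2, and a carbon that holds a hydroxyl group and two methyl groups. The other reactant, `[CH2:4]=[CH2:5]`, is ethene: C4 and C5 are its two methylene ends, joined by a double bond, and each bears two hydrogens and no substituent. Ethene is inserted between C2 and C3, with C4 binding to C2 and C5 binding to C3. At the saddle point the reacting atoms C2, C3, C5 and C4 form a ring of four atoms. The carbon-carbon triple bond, the carbonyl double bond and the hydroxyl group are drawn alike on both sides, and no hydrogen changes its atom. The product, `C#[C:2][CH2:4][CH2:5][C:3](=O)C(C)(C)O`, is an open-chain ketone; what is new in it is a chain of two methylene groups between the alkyne and the carbonyl group, with C4 now bearing C2 and C5 now bearing C3.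

Counted from the separated molecules: electronic energies, gas phase, geometries from B3LYP-D3(BJ)/def2-SVP throughout. This step's barrier is 55.8 kcal/mol at M06-2X/def2-TZVP and 57.3 kcal/mol at ωB97M-V/def2-TZVP: it moves by +1.5 kcal/mol. The 189 steps of its class computed alike show +0.1 kcal/mol in the median for that change, eight of ten between -1.0 kcal/mol and +1.5 kcal/mol: this step lies at the upper edge of that span. Between M06-2X/def2-TZVP and ωB97M-V/def2-TZVP the class's median move is small, +0.1 kcal/mol: on a next step of this class computed alike it is the allowance that counts: 1.4 kcal/mol around the barrier at M06-2X/def2-TZVP with the median added, as in eight of ten or more of these steps. For this step the sum is 55.9 kcal/mol and the barrier at ωB97M-V/def2-TZVP 57.3 kcal/mol: 1.4 kcal/mol apart, within the allowance; without the median added the miss is 1.5 kcal/mol; this step is itself among the 189 steps counted.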